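`CO[B:3](OC)[CH2:8][CH:2]=[CH2:7].CC[CH:5]=[O:1]`

C7-C5, B3-O1, C8-B3: which of these have to be made, and which broken? Read it off the reaction as drawn: `CO[B:3](OC)[CH2:8][CH:2]=[CH2:7].CC[CH:5]=[O:1]>>CC[C@H:5]([CH2:7][CH:2]=[CH2:8])[O:1][B:3](OC)OC`. As drawn, from left to right, this step is an allylboration of an aldehyde.

Start with the two molecules. The one on the left, `[CH2:7]=[CH:2][CH2:8][B:3](OC)OC`, is a boron compound: B3 carries two methoxy groups through their oxygens and a chain of three carbons through C8. What does that chain look like? C8 is a methylene carbon bonded to B3, C2 bears one hydrogen, and C7 is the methylene end of the chain, with C2 and C7 sharing the double bond. The one on the right, `CC[CH:5]=[O:1]`, is the aldehyde: C5 bears one hydrogen and an ethyl group and is double-bonded to O1.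

Now you can answer the question. Two bonds form: C7-C5 joins the end carbon of the chain to the aldehyde carbon, and B3-O1 joins boron to the aldehyde oxygen. One bond breaks: C8-B3. Three more bonds change their order. O1-C5 drops to a single bond, C7-C2 drops to a single bond, and C2-C8 rises to a double bond.

What is new in the product, `[CH2:8]=[CH:2][CH2:7][C@@H:5](CC)[O:1][B:3](OC)OC`? C5 now bears O1, C7, the ethyl group and its hydrogen, and it is drawn as a stereocentre. B3 now bears three oxygens and no carbon, and C8 is the methylene end of the new double bond.

And at the saddle point? There the reacting atoms O1, B3, C8, C2, C7 and C5 form a ring of six atoms, with the shape of a boat.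

Electronic energies in the gas phase, barriers from the separated molecules; both levels on geometries from B3LYP-D3(BJ)/def2-SVP. From M06-2X/def2-TZVP to ωB97M-V/def2-TZVP this step's barrier goes from 10.4 kcal/mol to 12.4 kcal/mol: by +2.0 kcal/mol. In its class, 56 steps computed alike, the same change comes to +2.2 kcal/mol in the median and to between +1.6 kcal/mol and +3.0 kcal/mol in eight of ten: this step lies inside that span. The barrier at M06-2X/def2-TZVP with the class's median added came within 0.8 kcal/mol of the barrier at ωB97M-V/def2-TZVP in eight of ten or more of these steps: allow for as much on a next step of the class. On this step itself 10.4 kcal/mol with the median added gives 12.6 kcal/mol, 0.2 kcal/mol from the 12.4 kcal/mol at ωB97M-V/def2-TZVP: within that allowance.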